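`Cl[C:7]#[N+:8][N-:4]c1ccccc1.c1csc([C:1]#[CH:3])c1`

The ring to look at has five atoms, C7, N8, N4, C3 and C1, the reacting atoms at the saddle point of `Cl[C:7]#[N+:8][N-:4]c1ccccc1.c1csc([C:1]#[CH:3])c1>>Cl[c:7]1[n:8][n:4](-c2ccccc2)[cH:3][c:1]1-c1cccs1`.

What has to be known about the partners? In `Cl[C:7]#[N+:8][N-:4]c1ccccc1`, C7 carries the chlorine and is triply bonded to N8, which has the formal positive charge; N4 has the formal negative charge and carries the phenyl ring. In `[CH:3]#[C:1]c1cccs1`, C1 carries the thiophene ring and is triply bonded to C3, the terminal carbon with its hydrogen. Which bonds must form? The drawing names two, C7-C1 and N4-C3, and they close the five-membered ring of `Cl[c:7]1[n:8][n:4](-c2ccccc2)[cH:3][c:1]1-c1cccs1`. In that product the chlorine remains on C7, the thiophene ring on C1 and the phenyl ring on N4, while C3 keeps its hydrogen.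

The step drawn here, read from left to right, is a 1,3-dipolar cycloaddition of a nitrile imine to an alkyne.

The saddle point and the minima on both sides were optimised at B3LYP-D3(BJ)/def2-SVP in the gas phase, and each other level here is a single point on those geometries. Three things are open. How high is the barrier? How far does that number differ from level to level? And what of the reaction energy? Energies are given in electronic energy at B3LYP-D3(BJ)/def2-SVP in the gas phase and a barrier is counted from the separated molecules, unless something else is named.

Take the differences before the barriers. What happens if the dispersion term goes and the basis set changes with it? Going from B3LYP-D3(BJ)/def2-SVP to B3LYP/6-31G(d)//B3LYP-D3(BJ)/def2-SVP, in electronic energy in the gas phase, raises the barrier, counted from the separated molecules, by 6.9 kcal/mol. What if the basis set stays and only the dispersion term is removed? At B3LYP-D3(BJ)/def2-SVP, in electronic energy, the D3(BJ) dispersion term lowers the barrier, counted from the separated molecules, by 8.0 kcal/mol. What if the dispersion term stays and only the basis set changes? Going from B3LYP-D3(BJ)/def2-SVP to B3LYP-D3(BJ)/def2-TZVP//B3LYP-D3(BJ)/def2-SVP, in electronic energy in the gas phase, raises the barrier, counted from the separated molecules, by 2.6 kcal/mol. Two further levels replace the functional itself, and each needs its own check. Going from B3LYP-D3(BJ)/def2-SVP to ωB97M-V/def2-TZVP//B3LYP-D3(BJ)/def2-SVP, in electronic energy in the gas phase, raises the barrier, counted from the separated molecules, by 3.8 kcal/mol. Going from B3LYP-D3(BJ)/def2-SVP to ωB97X-D/def2-TZVP//B3LYP-D3(BJ)/def2-SVP, in electronic energy in the gas phase, raises the barrier, counted from the separated molecules, by 6.4 kcal/mol.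

Differences alone leave the height of the barrier open, and a careful reader wants each value by name. The geometry's own level has a 2.4 kcal/mol barrier at B3LYP-D3(BJ)/def2-SVP in the gas phase, in electronic energy, above the separated molecules. Next stands a 9.3 kcal/mol barrier at B3LYP/6-31G(d)//B3LYP-D3(BJ)/def2-SVP in the gas phase, in electronic energy, above the separated molecules. Then comes a 10.4 kcal/mol barrier at B3LYP/def2-SVP//B3LYP-D3(BJ)/def2-SVP in the gas phase, in electronic energy, above the separated molecules. The calculation also has a 5.0 kcal/mol barrier at B3LYP-D3(BJ)/def2-TZVP//B3LYP-D3(BJ)/def2-SVP in the gas phase, in electronic energy, above the separated molecules. With the functional replaced, there is a 6.2 kcal/mol barrier at ωB97M-V/def2-TZVP//B3LYP-D3(BJ)/def2-SVP in the gas phase, in electronic energy, above the separated molecules. The remaining level has an 8.8 kcal/mol barrier at ωB97X-D/def2-TZVP//B3LYP-D3(BJ)/def2-SVP in the gas phase, in electronic energy, above the separated molecules.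

What remains is the energy between the two ends of the step, taken level by level in the same order. The geometry's own level has a reaction energy of -113.0 kcal/mol at B3LYP-D3(BJ)/def2-SVP in the gas phase, in electronic energy, between the separate, relaxed molecules of the two sides. Next stands a reaction energy of -105.3 kcal/mol at B3LYP/6-31G(d)//B3LYP-D3(BJ)/def2-SVP in the gas phase, in electronic energy, between the separate, relaxed molecules of the two sides. Then comes a reaction energy of -104.9 kcal/mol at B3LYP/def2-SVP//B3LYP-D3(BJ)/def2-SVP in the gas phase, in electronic energy, between the separate, relaxed molecules of the two sides. The calculation also has a reaction energy of -104.5 kcal/mol at B3LYP-D3(BJ)/def2-TZVP//B3LYP-D3(BJ)/def2-SVP in the gas phase, in electronic energy, between the separate, relaxed molecules of the two sides. With the functional replaced, there is a reaction energy of -116.2 kcal/mol at ωB97M-V/def2-TZVP//B3LYP-D3(BJ)/def2-SVP in the gas phase, in electronic energy, between the separate, relaxed molecules of the two sides. The remaining level has a reaction energy of -114.1 kcal/mol at ωB97X-D/def2-TZVP//B3LYP-D3(BJ)/def2-SVP in the gas phase, in electronic energy, between the separate, relaxed molecules of the two sides.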